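Two bonds have to break in `O=[C:4]1[CH2:1][C:8](C2CCC2)=[C:6](Cl)[CH2:2][O:9]1>>O=[C:4]=[O:9].Cl[C:6]([C:8](C1CCC1)=[CH2:1])=[CH2:2]`: C1-C4 and C2-O9 are both lost, and no bond forms between atoms that were apart. The reactant is a six-membered cyclic ester with one double bond in the ring. Going round from the carbonyl carbon, the ring runs C4, C1, C8, C6, C2, O9 and closes back on C4. C4 carries the carbonyl oxygen, and O9 is the ester oxygen of the ring. C1 and C2 are both methylene carbons, C1 lying next to C4 and C2 next to O9. The ring double bond joins C8 and C6. A cyclobutyl group sits on C8, right beside C1, and a chlorine atom sits on C6, right beside C2. Cutting the ring at those two places gives two molecules. O9-C4 rises to a double bond, and C4 now bears two doubly bonded oxygens, as carbon dioxide. In the other fragment, a four-carbon chain, C1-C8 rises to a double bond and C6-C2 rises to a double bond, while C8-C6 drops to a single bond, leaving a diene with methylene ends at C1 and C2.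

The numbers of 45 reactions of our own computing, each, as drawn, a retro-hetero-Diels-Alder loss of carbon dioxide from a 3,6-dihydro-2-pyranone to a diene, stand together on a card (a summary in numbers, counted over reactions of one class) of this reaction's class; without exception they start from a 3,6-dihydro-2-pyranone with groups at positions 4 and 5, neither of them an aryl or hetaryl group; in all they have 9 to 12 non-hydrogen atoms. The level is ωB97M-V/def2-TZVP//B3LYP-D3(BJ)/def2-SVP in the gas phase, the energies are electronic, and a barrier counts from the minimum at the reactant end of the path. 45.3 kcal/mol is the card's median barrier, and 36.4 kcal/mol to 50.5 kcal/mol holds eight of ten of its barriers. The card checks itself: one member is left out and estimated by the median of the rest, and so each in turn; the mean miss is 3.3 kcal/mol, and 58% of the members are met within two kcal/mol. For this reaction the estimate, the median of the other members, is 45.3 kcal/mol. This reaction's barrier from the calculation itself is 45.4 kcal/mol. Among the card's barriers this one lies inside the span that holds eight of ten. The estimate came out 0.1 kcal/mol too low, a miss smaller than the card's mean error of 3.3 kcal/mol. At the saddle point, in eight of ten of the card's reactions C1-C4 measures between 1.69 Å and 1.80 Å; the card's estimate is 1.75 Å, the calculated length 1.74 Å; in eight of ten of the card's reactions C2-O9 measures between 2.14 Å and 2.22 Å; the card's estimate is 2.18 Å, the calculated length 2.20 Å.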